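At the reactant end of the path stand two molecules, the nitrile sulfide `CC(=O)[C:1]#[N+:4][S-:5]` and the carbonyl compound `CO[C@@H](C)[CH:7]=[O:6]`, and the step as drawn is `CC(=O)[C:1]#[N+:4][S-:5].CO[C@@H](C)[CH:7]=[O:6]>>CO[C@@H](C)[C@@H:7]1[S:5][N:4]=[C:1](C(C)=O)[O:6]1`. The step drawn here, read from left to right, is a 1,3-dipolar cycloaddition of a nitrile sulfide to a carbonyl group.

In the nitrile sulfide, C1 carries an acetyl group and is joined to N4 by a triple bond. N4 bears a positive formal charge, and the terminal S5 bears a negative formal charge. In the carbonyl compound, C7 carries one hydrogen, is double-bonded to O6 and is joined to a stereocentre that holds a methoxy group, a methyl group and a hydrogen. Two bonds form in the drawing: C1-O6 links the carbon of the nitrile sulfide to the carbonyl oxygen, and S5-C7 links the sulfur to the carbonyl carbon. C1-N4 is drawn triple on the left and double on the right. O6-C7 is drawn double on the left and single on the right, and C7 becomes a new stereocentre in the product `CO[C@@H](C)[C@H]1OC(C(C)=O)=NS1`. That product holds a five-membered ring of one sulfur, one nitrogen, one oxygen and two carbon atoms. The acetyl group and the side chain with the methoxy group stand on the two ring carbons, and the formal charges of the left side are gone.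

What remains open is what the energy and the bonds do between the two ends of the path. For the path, unless something else is named, an energy here is an electronic energy at B3LYP-D3(BJ)/def2-SVP in the gas phase and a barrier is counted from the complex of the two partners. For the atoms and bonds, charges are IAO charges and bond orders are Wiberg bond orders in the IAO basis.

The atoms to look at are C1 and O6 on one side of the new ring, S5 and C7 on the other. Once 4% of the stretch of the path in which the bonds change lies behind, the electronic energy at B3LYP-D3(BJ)/def2-SVP in the gas phase has come to 2.4 kcal/mol above the complex of the two partners; C1-O6 measures 2.50 Å (bond order 0.04), S5-C7 measures 2.86 Å (0.12).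

Where does the transition state lie on this stretch? 49% of the stretch of the path in which the bonds change lies before the transition state.

How high does it stand? The calculation yields a barrier that comes to 8.3 kcal/mol above the complex of the two partners, in electronic energy at B3LYP-D3(BJ)/def2-SVP in the gas phase. Beside it stands a barrier that comes to 9.2 kcal/mol above the complex of the two partners, in electronic energy at ωB97M-V/def2-TZVP//B3LYP-D3(BJ)/def2-SVP in the gas phase.

How far have the two forming bonds come at the transition state? At the transition state the two forming bonds stand, on average, at 33% of their change in bond order; under 40% counts as early and over 60% as late, so it is early; the per cent of the stretch measures something else, the place on the way. The path has a single stage.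

On the product side of the transition state, C1-O6 and S5-C7 are again the bonds to read. Once 99% of the stretch of the path in which the bonds change lies behind, the electronic energy at B3LYP-D3(BJ)/def2-SVP in the gas phase has come to 20.2 kcal/mol below the complex of the two partners; C1-O6 measures 1.41 Å (bond order 0.97), S5-C7 measures 2.03 Å (0.87). The path goes on beyond the point at 99% of that stretch: the energy there is still 4.6 kcal/mol above the minimum at the product end of the path. The step has a reaction energy that comes to -24.8 kcal/mol between the minima at the two ends of the path, in electronic energy at B3LYP-D3(BJ)/def2-SVP in the gas phase. On the same geometries the more reliable ωB97M-V/def2-TZVP gives this step a reaction energy of -34.9 kcal/mol.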